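On seeing `CC[C:1](=O)[O:5]/[CH:7]=[N:4]/Cc1ccccc1>>CC[C:1](=O)[N:4](Cc1ccccc1)[CH:7]=[O:5]`, the forecaster pictured the propanoyl group passing over from the oxygen O5 to the nitrogen N4. The step drawn here, read from left to right, is a Mumm rearrangement. In the reactant O5 links the carbonyl carbon C1 to C7, and C7 is double-bonded to N4, which carries the benzyl group. In the product N4 bears C1, the benzyl group and C7, while C7 carries O5 as a formyl oxygen. The bond N4-C1 forms and the bond O5-C1 breaks in the same step, C7-O5 rises to a double bond, and C7-N4 drops to a single bond. The ethyl group on C1 and the benzyl group on N4 keep their places from one side of the arrow to the other.

The forecaster pictured C1 held between the departing O5 and the arriving N4 in a closed ring with C7. It reasoned that the nitrogen lone pair would attack C1 while the link to O5 lengthened. The forecaster expected the step to release a good deal of energy, and that should draw the transition state toward the reactant side. It thought the forming bond would then still be rather long and the breaking bond only moderately stretched. It also reasoned that the ring geometry would force the two partial bonds to similar lengths, and it concluded that the transition state would be central. The forecaster judged that the ethyl group would do little for the attack, and it judged the benzyl group to be innocent. It argued that the main costs would come from closing the ring and, mistakenly, from twisting the nitrogen lone pair out of conjugation with the carbonyl; in the reactant N4 is an imine nitrogen whose lone pair has no such conjugation to lose. The forecaster concluded with one figure for the barrier and one for each of the two distances at C1.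

The saddle point between reactant and product carries a single imaginary frequency of 362i cm-1. How high does it stand? Turning to the energy, here the level is ωB97M-V/def2-TZVP//B3LYP-D3(BJ)/def2-SVP in the gas phase, energies are told in electronic energy and a barrier is measured from the reactant at its lowest located minimum, save where something else is named. The calculation gives a 23.4 kcal/mol barrier above the reactant at its lowest located minimum, in electronic energy at ωB97M-V/def2-TZVP//B3LYP-D3(BJ)/def2-SVP in the gas phase. The blind forecast of 30.0 kcal/mol for the barrier in electronic energy above the reactant at its lowest located minimum at ωB97M-V/def2-TZVP//B3LYP-D3(BJ)/def2-SVP in the gas phase came out 6.6 kcal/mol too high.

And the two distances at that point? The path opens with O5-C1 at 1.40 Å at the reactant end of the path. The transition state has O5-C1 at 1.82 Å at the transition state; the forecast of 1.80 Å for O5-C1 came out 0.02 Å too short, which counts as a hit. On the nitrogen side the optimised structure shows N4-C1 at 1.94 Å; the forecast of 1.90 Å for N4-C1 came out 0.04 Å too short, which counts as a hit. The path then closes with N4-C1 at 1.42 Å at the product end of the path. The motion over the saddle point involves both distances. N4-C1 makes up 41% of the stretching of the two forming and breaking bonds in the imaginary mode, and O5-C1 makes up 59% of the stretching of the two forming and breaking bonds in the imaginary mode.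

For the bonding at the transition state, charges are IAO charges and bond orders are Wiberg bond orders in the IAO basis, at B3LYP-D3(BJ)/def2-SVP. The two bonds at C1 show a bond order of 0.40 for N4-C1 at the transition state and a bond order of 0.43 for O5-C1. The two bonds at C7 show a bond order of 1.35 for C7-O5 and a bond order of 1.58 for C7-N4.

Around the moving group, the charges at the start of the path can be set beside those at the saddle point. The oxygen has O5 with a charge of -0.32 e at the reactant end of the path and O5 with a charge of -0.44 e at the transition state. The nitrogen has N4 with a charge of -0.32 e at the reactant end of the path and N4 with a charge of -0.30 e at the transition state. The carbon between them has C1 with a charge of 0.53 e at the reactant end of the path and C1 with a charge of 0.50 e at the transition state.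

How far have the bonds come at the transition state? N4-C1 has made 36% of its change in bond order, and O5-C1 has made 55% of its change in bond order. On average the two forming and breaking bonds stand at 46% of their change in bond order. Concerning where the transition state stands on the path, the blind forecast that the transition state would be central holds: the transition state is central.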